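Let us put the step on the board: `Br[C:4]#[N+:8][O-:3].C/[CH:2]=[CH:7]/C(F)(F)F>>C[C@H:2]1[O:3][N:8]=[C:4](Br)[C@@H:7]1C(F)(F)F`. Two bonds have to be made, C4-C7 and O3-C2. C4-C7 joins the carbon bearing bromine to the alkene carbon bearing the trifluoromethyl group, and O3-C2 joins the oxygen to the alkene carbon bearing the methyl group. To pay for them, C4-N8 drops to a double bond and C7-C2 drops to a single bond. No atom leaves either molecule: bromine stays on C4, and each alkene carbon keeps its group. In the reactant N8 carries a formal positive charge and O3 a formal negative one, and in the product we draw neither charge. As drawn, from left to right, this step is a 1,3-dipolar cycloaddition of a nitrile oxide to an alkene.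

We take the saddle point and the minima on both sides as optimised at B3LYP-D3(BJ)/def2-SVP in the gas phase. At that saddle point the reacting atoms form a ring of five atoms. Every other level we look at today is a single point on those geometries. So we have three questions on the board. How high is the saddle point? How much energy does the closure of the product ring release? And how far do these two numbers differ from level to level?

One convention before we write any energy: unless the sentence names something else, read every energy as electronic energy at B3LYP-D3(BJ)/def2-SVP in the gas phase and every barrier as measured from the separated molecules. For the climb to the saddle point, the calculation gives a barrier of 5.4 kcal/mol at B3LYP-D3(BJ)/def2-SVP in the gas phase, in electronic energy, above the separated molecules. For the whole step we have a reaction energy of -50.4 kcal/mol at B3LYP-D3(BJ)/def2-SVP in the gas phase, in electronic energy, between the separate, relaxed molecules of the two sides.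

We begin the single points on those geometries with the first of the other levels. Here we find a barrier of 12.4 kcal/mol at B3LYP/def2-SVP//B3LYP-D3(BJ)/def2-SVP in the gas phase, in electronic energy, above the separated molecules. The whole step comes out with a reaction energy of -43.4 kcal/mol at B3LYP/def2-SVP//B3LYP-D3(BJ)/def2-SVP in the gas phase, in electronic energy, between the separate, relaxed molecules of the two sides. At B3LYP-D3(BJ)/def2-SVP, in electronic energy, the D3(BJ) dispersion term lowers the barrier, counted from the separated molecules, by 7.0 kcal/mol.

Next, on the same geometries, we turn to another basis set. The climb comes out as a barrier of 2.7 kcal/mol at B3LYP-D3(BJ)/6-31G(d)//B3LYP-D3(BJ)/def2-SVP in the gas phase, in electronic energy, above the separated molecules. For the whole step we now write a reaction energy of -56.1 kcal/mol at B3LYP-D3(BJ)/6-31G(d)//B3LYP-D3(BJ)/def2-SVP in the gas phase, in electronic energy, between the separate, relaxed molecules of the two sides. Going from B3LYP-D3(BJ)/def2-SVP to B3LYP-D3(BJ)/6-31G(d)//B3LYP-D3(BJ)/def2-SVP, in electronic energy in the gas phase, lowers the barrier, counted from the separated molecules, by 2.7 kcal/mol.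

Now we return to the basis set of the optimisation and take up other functionals. On the same geometries, the climb comes out as a barrier of 6.2 kcal/mol at PBE0-D3(BJ)/def2-SVP//B3LYP-D3(BJ)/def2-SVP in the gas phase, in electronic energy, above the separated molecules. The whole step stands at a reaction energy of -56.5 kcal/mol at PBE0-D3(BJ)/def2-SVP//B3LYP-D3(BJ)/def2-SVP in the gas phase, in electronic energy, between the separate, relaxed molecules of the two sides. Going from B3LYP-D3(BJ)/def2-SVP to PBE0-D3(BJ)/def2-SVP//B3LYP-D3(BJ)/def2-SVP, in electronic energy in the gas phase, moves the barrier, counted from the separated molecules, by 0.8 kcal/mol: the two values count as about the same.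

One more functional remains on our board. Again on those geometries, we write a barrier of 9.9 kcal/mol at ωB97X-D/def2-SVP//B3LYP-D3(BJ)/def2-SVP in the gas phase, in electronic energy, above the separated molecules. The whole step stands at a reaction energy of -55.9 kcal/mol at ωB97X-D/def2-SVP//B3LYP-D3(BJ)/def2-SVP in the gas phase, in electronic energy, between the separate, relaxed molecules of the two sides. Going from B3LYP-D3(BJ)/def2-SVP to ωB97X-D/def2-SVP//B3LYP-D3(BJ)/def2-SVP, in electronic energy in the gas phase, raises the barrier, counted from the separated molecules, by 4.5 kcal/mol.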